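`C[c:5]1[cH:9][cH:3]c(=O)o[cH:1]1.COB(OC)[C:6]#[CH:4]>>COB(OC)[C:6]1=[CH:4][C@H:1]2OC(=O)[C@@H:3]1[CH:9]=[C:5]2C`

`C[c:5]1[cH:9][cH:3]c(=O)o[cH:1]1.FC(F)(F)[C:6]#[CH:4]>>C[C:5]1=[CH:9][C@@H:3]2C(=O)O[C@H:1]1[CH:4]=[C:6]2C(F)(F)F`

The pair shown is made of two reactions of a single class: from left to right as drawn, a Diels-Alder reaction of a 2-pyrone with an alkyne each time.

One group separates the two structures: the dimethoxyboryl member carries a dimethoxyboryl group on C6, and the trifluoromethyl member carries a trifluoromethyl group there. The left-hand side of each reaction holds two molecules. One is the same in both members, a pyrone: a ring of C1, C5, C9, C3, the carbonyl carbon and the ring oxygen, with a methyl group on C5. The other is a terminal alkyne, in which C6 and C4 share a triple bond and C4 bears a hydrogen. The right-hand side of each reaction holds one bicyclic molecule, in which C1 and C3 are linked by three bridges of two atoms each: C4 and C6, C5 and C9, and the ring oxygen and the carbonyl carbon. Two bonds form, the same in both members: C3-C6 and C1-C4. As drawn, no bond breaks. C6-C4 drops from a triple to a double bond, C3-C9 and C5-C1 each drop to a single bond, and C9-C5 rises to a double bond. In both members and on both sides the changed group sits on C6, itself an atom whose bonds change: on the left-hand side C6 is an end of the triple bond, and on the right-hand side it is a ring atom bonded to C3 and doubly bonded to C4.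

Reactants and products keep their gas-phase structures, and the solvent model is applied to these in a single-point calculation; what is compared throughout is the electronic reaction energy at B3LYP-D3(BJ)/def2-SVP; lower means more negative or less positive, and a lower member is named only where the two differ by more than 1.0 kcal/mol; one definition serves both members: right-hand side less left-hand side, taken between the separate, relaxed molecules of the two sides. In the gas phase the dimethoxyboryl member shows a reaction energy of -34.6 kcal/mol, the trifluoromethyl member one of -45.9 kcal/mol; the difference comes to 11.3 kcal/mol, and the lower value belongs to the trifluoromethyl member. The dimethoxyboryl member's reaction energy in a conductor-like polarizable continuum model of toluene amounts to -33.2 kcal/mol, the trifluoromethyl member's to -45.2 kcal/mol: a difference of 12.0 kcal/mol, and the trifluoromethyl member lies lower. Subtracting the dimethoxyboryl member's reaction energy from the trifluoromethyl member's gives the energy of a formal exchange: the trifluoromethyl member's reaction forwards, the dimethoxyboryl member's backwards. The shifts from the gas phase to the conductor-like model of toluene are +1.4 kcal/mol (the dimethoxyboryl member) and +0.7 kcal/mol (the trifluoromethyl member): the difference goes from -11.3 kcal/mol to -12.0 kcal/mol, a change of 0.7 kcal/mol. In this class, where 533 pairs of 315 reactions are counted, a pair's difference changes by a median of 0.3 kcal/mol, against 1.1 kcal/mol for a reaction energy alone, both as sizes; in eight pairs out of ten the change is 0.5 kcal/mol or less; a lower member is named in the gas phase in 414 pairs; in the conductor-like model of toluene that member stays lower in 395, gives way in none, and the call is too close in 19; this pair was itself counted. If the pair is a new one of this class, the difference in the gas phase serves as the estimate in the conductor-like model of toluene, to within 0.5 kcal/mol eight times out of ten; the lower member stays the lower in 395 of 414 pairs that can be ranked; single reaction energies are shifted at least twice as much, 1.1 kcal/mol against 0.3 kcal/mol in the median; the 0.5 kcal/mol reflects how the differences scatter, not how accurate the continuum model is. Held against that rule, this pair's difference changes by 0.7 kcal/mol, outside the rule's 0.5 kcal/mol; the ranking is the same both times: the trifluoromethyl member lies lower in the gas phase and in the conductor-like model of toluene.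

How often such an estimate holds was counted on some computed cases of the class; for further cases it may hold less often.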